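I start with what is drawn. One partner is `[CH2:3]=[O+:6][O-:4]`: a methylene carbon C3, a central oxygen O6 with a formal plus, a terminal oxygen O4 with a formal minus. The other partner is `CC(=O)/[CH:1]=[CH:5]/[N:2](C)C`. C1 bears the acetyl group. C5 bears the dimethylamino group through N2. The two carbons share a double bond.

Now the product, `CC(=O)[C@@H:1]1[O:4][O:6][CH2:3][C@H:5]1[N:2](C)C`. It holds a five-membered ring with two neighbouring oxygens. C3-C5 forms. O4-C1 forms. C3-O6 drops to a single bond, and C5-C1 drops to a single bond. The shape at the saddle point is endo, with the acetyl carbonyl group s-cis to the reacting C5-C1 double bond.

What would one say before any number? The forecaster reasoned that the three-atom partner is a high-energy species with a labile oxygen-oxygen link. It reasoned that trading its pi system for two ordinary sigma bonds should release a great deal of energy. It expected that release to be tempered by the loss of the conjugation between amino and acetyl groups. On the climb, the forecaster pictured the alkene as polarised, with C1 as the nucleophilic carbon and C5 as the electrophilic one. It thought that this polarity would suit the bonds to be made, so the barrier should be small, but that premise is mistaken: O4-C1 joins the nucleophilic ends of both partners, and C3-C5 the electrophilic ones. It guessed that the acetyl group might give some help and might cost some repulsion.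

Now I need an energy, and a convention comes with it: barriers are counted from the separated molecules; unless something else is named they are given in electronic energy, in the gas phase, at ωB97M-V/def2-TZVP//B3LYP-D3(BJ)/def2-SVP. The saddle point has a barrier in electronic energy above the separated molecules at ωB97M-V/def2-TZVP//B3LYP-D3(BJ)/def2-SVP in the gas phase that comes to 2.4 kcal/mol. On that height, the blind forecast of 4.0 kcal/mol for the barrier in electronic energy above the separated molecules at ωB97M-V/def2-TZVP//B3LYP-D3(BJ)/def2-SVP in the gas phase was 1.6 kcal/mol too high, which counts as a hit. The other side of the profile is a reaction energy in electronic energy between the separate, relaxed molecules of the two sides at ωB97M-V/def2-TZVP//B3LYP-D3(BJ)/def2-SVP in the gas phase that comes to -58.9 kcal/mol. The blind forecast of -42.0 kcal/mol for the reaction energy in electronic energy between the separate, relaxed molecules of the two sides at ωB97M-V/def2-TZVP//B3LYP-D3(BJ)/def2-SVP in the gas phase was 16.9 kcal/mol too high.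

The same saddle point carries other numbers. I go through them one kind at a time. Zero-point energy comes next: going from electronic energy to electronic energy with zero-point energy at B3LYP-D3(BJ)/def2-SVP in the gas phase raises the barrier, counted from the separated molecules, by 1.7 kcal/mol. Then enthalpy: going from electronic energy to enthalpy at B3LYP-D3(BJ)/def2-SVP in the gas phase moves the barrier, counted from the separated molecules, by 0.8 kcal/mol, which counts as about the same. Then the free energy, where I find a barrier in free energy (harmonic, 1 atm) above the separated molecules at ωB97M-V/def2-TZVP//B3LYP-D3(BJ)/def2-SVP in the gas phase that comes to 17.1 kcal/mol. For that move, going from electronic energy to free energy (harmonic, 1 atm) at B3LYP-D3(BJ)/def2-SVP in the gas phase raises the barrier, counted from the separated molecules, by 14.7 kcal/mol.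

Next, the soft vibrations. In the treatment after Grimme each vibration's entropy lies between that of a harmonic oscillator and that of a free rotor, closer to the rotor the softer the vibration, while zero-point energy and enthalpy stay harmonic. With it the calculation gives a barrier in free energy (low modes after Grimme, 1 atm) above the separated molecules at ωB97M-V/def2-TZVP//B3LYP-D3(BJ)/def2-SVP in the gas phase that comes to 17.1 kcal/mol. Only the standard state is left. There the step shows a barrier in free energy (low modes after Grimme, 1 M) above the separated molecules at ωB97M-V/def2-TZVP//B3LYP-D3(BJ)/def2-SVP in the gas phase that comes to 15.2 kcal/mol.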